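Which groups sit on the reacting atoms? The six-membered ring `C[c:11]1[n:6][n:4][cH:9][n:10][n:5]1` holds two carbons and four nitrogens. C11 carries a methyl group and C9 carries a hydrogen, and each of these carbons has two ring nitrogens as neighbours: N5 and N6 on C11, N4 and N10 on C9. The other molecule, `CC[C:1](C)=[CH2:2]`, is an alkene with its double bond between C1 and C2. C1 carries a methyl group and an ethyl group; C2 is a methylene end with two hydrogens.

Where do the two ring carbons stand in the ring? Going round from C11, one path runs through N6 and N4 to C9, the other through N5 and N10 to C9. Two nitrogens lie between them on either path, so C11 and C9 stand opposite each other.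

What does the reaction make of these atoms? It is drawn as `C[c:11]1[n:6][n:4][cH:9][n:10][n:5]1.CC[C:1](C)=[CH2:2]>>CC[C@@:1]1(C)[C@:11]2(C)[N:6]=[N:4][C@@H:9]([N:10]=[N:5]2)[CH2:2]1`. C11-C1 forms and C9-C2 forms, and no bond breaks. The ring carbon with the methyl group is joined to the alkene end with the methyl and ethyl groups, and the ring carbon with the hydrogen is joined to the methylene end.

What becomes of the bonds around them? C11-N5, C11-N6, N4-C9 and N10-C9 each drop to a single bond. N5-N10 and N6-N4 each rise to a double bond, and C1-C2 drops to a single bond. All four nitrogens stay in the product.

What does the product look like? The structure `CC[C@@:1]1(C)[C@:11]2(C)[N:6]=[N:4][C@@H:9]([N:10]=[N:5]2)[CH2:2]1` is a bicycle with C11 and C9 as bridgeheads. Three bridges of two atoms each link them: N6 and N4, N5 and N10, C1 and C2. Any two bridges close a six-membered ring through the bridgeheads. C1 ends up with four carbon neighbours: the methyl group, the ethyl group, C11 and C2. C11 keeps its methyl group, and C9 keeps its hydrogen.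

How high is the barrier to this bicycle?

No structure was relaxed in a solvent: each number there rests on single points at the gas-phase geometries and is set against the gas phase; energies are electronic, at B3LYP-D3(BJ)/def2-SVP, the barrier counted from the complex of the two partners; 0.5 kcal/mol or less counts as about the same. The calculation finds for this step a barrier of 16.8 kcal/mol in the gas phase. For acetonitrile, the conductor-like model lowers the barrier by 2.1 kcal/mol; SMD lowers it by 1.2 kcal/mol. For toluene, the conductor-like model lowers the barrier by 1.1 kcal/mol; SMD raises it by 0.4 kcal/mol: the second counts as about the same as in the gas phase. In the conductor-like model the barrier comes out 1.0 kcal/mol lower in acetonitrile than in toluene.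

The charges are IAO charges. The labelled atoms are the ring atoms C11, N6, N4, C9, N10 and N5 and the alkene carbons C1 and C2; at them C11-C1 and C9-C2 form, C11-N5, C11-N6, N4-C9, N10-C9 and C1-C2 drop to a single bond, and N5-N10 and N6-N4 rise to a double bond. The labelled atoms bear about as much charge, whatever its sign, at the transition state as at the reactant end of the path. Take 100 steps computed alike whose labelled atoms bear about as much charge, signs aside, at the transition state: acetonitrile in the conductor-like model lowers the barrier in 51 of them, leaves it about the same in 33 and raises it in 16; this step is among the 51 with the lower barrier; in SMD acetonitrile lowers this step's barrier.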